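In `FC(F)(F)/[C:2](=[CH:4]/[C:5](c1ccccn1)=[O:8])[O:1][SiH3:3]>>FC(F)(F)[C:2](/[CH:4]=[C:5](/c1ccccn1)[O:8][SiH3:3])=[O:1]` the left-hand structure carries the silyl group Si3 on O1, and O1 stands on C2, which also bears the trifluoromethyl group. C2 is double-bonded to C4, a carbon with one hydrogen, and C4 is joined to C5, which bears the pyridine ring and the carbonyl oxygen O8. On the right-hand side the silyl group stands on O8, the trifluoromethyl group sits on a carbonyl carbon, and the pyridine ring sits on the enol ether carbon. The step drawn here, read from left to right, is a 1,5-shift of a silyl group between the two oxygens of a silyl enol ether of a 1,3-dicarbonyl compound. O8-Si3 forms and O1-Si3 breaks. C2-O1 rises to a double bond, C5-C4 rises to a double bond, O8-C5 drops to a single bond and C4-C2 drops to a single bond.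

How high is the saddle point between these two structures? And how far does that figure move with the kind of energy, the level of theory and the medium? Throughout, barriers are counted from the reactant at its lowest located minimum; unless something else is named they are given in electronic energy, in the gas phase, at ωB97M-V/def2-TZVP//B3LYP-D3(BJ)/def2-SVP. Counted that way, the step has a barrier in electronic energy above the reactant at its lowest located minimum at ωB97M-V/def2-TZVP//B3LYP-D3(BJ)/def2-SVP in the gas phase that comes to 7.2 kcal/mol.

The first correction is the zero-point energy, and with it the step has a barrier in electronic energy with zero-point energy above the reactant at its lowest located minimum at ωB97M-V/def2-TZVP//B3LYP-D3(BJ)/def2-SVP in the gas phase that comes to 7.1 kcal/mol. Enthalpy is the next kind, with a barrier in enthalpy above the reactant at its lowest located minimum at ωB97M-V/def2-TZVP//B3LYP-D3(BJ)/def2-SVP in the gas phase that comes to 6.5 kcal/mol. Free energy then enters as a barrier in free energy (harmonic, 1 atm) above the reactant at its lowest located minimum at ωB97M-V/def2-TZVP//B3LYP-D3(BJ)/def2-SVP in the gas phase that comes to 7.8 kcal/mol. The treatment of the low modes gives a second free-energy figure, a barrier in free energy (low modes after Grimme, 1 atm) above the reactant at its lowest located minimum at ωB97M-V/def2-TZVP//B3LYP-D3(BJ)/def2-SVP in the gas phase that comes to 7.5 kcal/mol. The standard state of a free energy for dissolved species is the reference concentration to which every species is referred. Both free energies recur with that reference: the calculation places a barrier in free energy (harmonic, 1 M) above the reactant at its lowest located minimum at ωB97M-V/def2-TZVP//B3LYP-D3(BJ)/def2-SVP in the gas phase that comes to 7.8 kcal/mol beside a barrier in free energy (low modes after Grimme, 1 M) above the reactant at its lowest located minimum at ωB97M-V/def2-TZVP//B3LYP-D3(BJ)/def2-SVP in the gas phase that comes to 7.5 kcal/mol.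

Other levels can be applied to the same structures, with the geometries held. On the geometries optimised at B3LYP-D3(BJ)/def2-SVP, the saddle point's and those of the minima on both sides, the barrier in electronic energy above the reactant at its lowest located minimum in the gas phase comes to 6.6 kcal/mol at B3LYP-D3(BJ)/def2-SVP, 8.3 kcal/mol at M06-2X/def2-TZVP, 5.2 kcal/mol at PBE0-D3(BJ)/def2-SVP, 8.7 kcal/mol at ωB97X-D/6-311+G(d,p) and 7.2 kcal/mol at ωB97M-V/def2-TZVP. Each of these levels can then be read against the level of the geometry. Set against B3LYP-D3(BJ)/def2-SVP, M06-2X/def2-TZVP//B3LYP-D3(BJ)/def2-SVP raises the barrier, counted from the reactant at its lowest located minimum, by 1.7 kcal/mol, both in electronic energy in the gas phase. In the same comparison, set against B3LYP-D3(BJ)/def2-SVP, PBE0-D3(BJ)/def2-SVP//B3LYP-D3(BJ)/def2-SVP lowers the barrier, counted from the reactant at its lowest located minimum, by 1.4 kcal/mol, both in electronic energy in the gas phase. Likewise, set against B3LYP-D3(BJ)/def2-SVP, ωB97X-D/6-311+G(d,p)//B3LYP-D3(BJ)/def2-SVP raises the barrier, counted from the reactant at its lowest located minimum, by 2.1 kcal/mol, both in electronic energy in the gas phase.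

The medium comes last. For the first solvent, going from the gas phase to a conductor-like polarizable continuum model of toluene at B3LYP-D3(BJ)/def2-SVP, in electronic energy, moves the barrier, counted from the reactant at its lowest located minimum, by 0.5 kcal/mol, which counts as about the same, and going from the gas phase to the SMD (solvation model based on density) continuum model of toluene at B3LYP-D3(BJ)/def2-SVP, in electronic energy, moves the barrier, counted from the reactant at its lowest located minimum, by 0.4 kcal/mol, which counts as about the same. For the second solvent, going from the gas phase to a conductor-like polarizable continuum model of acetonitrile at B3LYP-D3(BJ)/def2-SVP, in electronic energy, moves the barrier, counted from the reactant at its lowest located minimum, by 1.0 kcal/mol, which counts as about the same, while going from the gas phase to the SMD (solvation model based on density) continuum model of acetonitrile at B3LYP-D3(BJ)/def2-SVP, in electronic energy, lowers the barrier, counted from the reactant at its lowest located minimum, by 1.2 kcal/mol.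

The step has a reaction energy in electronic energy between the minima at the two ends of the path at B3LYP-D3(BJ)/def2-SVP in the gas phase that comes to 1.0 kcal/mol. The step shows a reaction energy in electronic energy between the minima at the two ends of the path at ωB97M-V/def2-TZVP//B3LYP-D3(BJ)/def2-SVP in the gas phase that comes to 1.7 kcal/mol.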